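I start from the drawing and nothing else: `COc1cccc([CH2:5][CH2:3][S@+:9](C)[CH2-:7])c1>>C[S:9][CH3:7].COc1cccc([CH:5]=[CH2:3])c1`.

The forecaster thought at once that the carbanion centre C7 could reach back for the benzylic hydrogen H5.

Now I read the drawing for myself. S9 carries a positive charge and three carbons: C7, C3 and a methyl group. C7 carries the negative charge. C3 links S9 to C5. C5 bears H5 and the aryl ring with its meta methoxy group. Neither the methyl group on sulfur nor the methoxy group has a bond that changes. I commit to the bookkeeping: H5-C7 forms, H5-C5 breaks, C3-S9 breaks, and C5-C3 rises to a double bond. That leaves the alkene `C=Cc1cccc(OC)c1` and the sulfide `CSC`.

The step drawn here, read from left to right, is an alpha',beta elimination of a free sulfonium ylide over five centres, the ylide carbon taking the beta hydrogen, giving an alkene and a sulfide.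

Back to the forecaster. It reasoned that C7 would be a strong internal base needing no outside reagent. It reasoned that the positive sulfur should be an excellent leaving group, so that C3-S9 would weaken readily as the proton moved. The forecaster pictured one motion through a cyclic arrangement and judged that arrangement geometrically comfortable. It expected the aryl ring on C5 to stabilise the new double bond by conjugation. The forecaster concluded that the barrier should lie below those of neutral pericyclic eliminations of comparable ring size. It guessed a number for that barrier.

Then the geometry. The forecaster reasoned that C5 and C7 should have roughly comparable basicity. It expected H5 to stand near the midpoint of its transfer, and it guessed a length for each of H5-C5 and H5-C7. The forecaster concluded that the transition state would be central.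

Now the calculation. How high is the climb? Energies are given in electronic energy at ωB97M-V/def2-TZVP//B3LYP-D3(BJ)/def2-SVP in the gas phase, unless something else is named, and a barrier is counted from the reactant at its lowest located minimum. The barrier in electronic energy above the reactant at its lowest located minimum in the gas phase, always with the saddle point and the minima on both sides as optimised at B3LYP-D3(BJ)/def2-SVP, comes to 9.5 kcal/mol at B3LYP-D3(BJ)/def2-SVP, 13.6 kcal/mol at M06-2X/6-311+G(d,p), 15.9 kcal/mol at M06-2X/def2-TZVP, 14.3 kcal/mol at ωB97X-D/6-311+G(d,p) and 16.8 kcal/mol at ωB97M-V/def2-TZVP. The blind forecast of 22.0 kcal/mol for the barrier in electronic energy above the reactant at its lowest located minimum at ωB97M-V/def2-TZVP//B3LYP-D3(BJ)/def2-SVP in the gas phase lies 5.2 kcal/mol over the calculated value.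

I note the balance of the whole step: a reaction energy in electronic energy between the separate, relaxed molecules of the two sides at ωB97M-V/def2-TZVP//B3LYP-D3(BJ)/def2-SVP in the gas phase that comes to -29.3 kcal/mol.

I try the medium now. Going from the gas phase to the SMD (solvation model based on density) continuum model of acetonitrile at B3LYP-D3(BJ)/def2-SVP, in electronic energy, moves the barrier, counted from the reactant at its lowest located minimum, by 0.1 kcal/mol, which counts as about the same. Going from the gas phase to the SMD (solvation model based on density) continuum model of toluene at B3LYP-D3(BJ)/def2-SVP, in electronic energy, moves the barrier, counted from the reactant at its lowest located minimum, by 0.4 kcal/mol, which counts as about the same.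

On to the saddle point itself. It has a single imaginary frequency of 567i cm-1.

I take H5-C5 now. The calculation has an H5-C5 distance of 1.11 Å at the reactant end of the path, then an H5-C5 distance of 1.24 Å at the transition state. The forecast of 1.35 Å for H5-C5 is 0.11 Å longer than the calculated value.

I cross to the other side of the hydrogen. The path closes on an H5-C7 distance of 1.10 Å at the product end of the path. Back at the saddle point stands an H5-C7 distance of 1.66 Å at the transition state. The forecast of 1.40 Å for H5-C7 is 0.26 Å shorter than the calculated value. Side by side, H5-C7 at the transition state, 1.66 Å, is longer than H5-C5, 1.24 Å.

That leaves C3-S9. Here I find a C3-S9 distance of 1.91 Å at the reactant end of the path, then a C3-S9 distance of 2.24 Å at the transition state. For the arrangement of the reacting atoms I note an angle H5-C5-C3-S9 of -9° at the transition state.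

What moves in the imaginary mode? H5-C7 makes up 69% of the stretching of the three forming and breaking bonds in the imaginary mode, H5-C5 makes up 28% of the stretching of the three forming and breaking bonds in the imaginary mode and C3-S9 makes up 4% of the stretching of the three forming and breaking bonds in the imaginary mode.

Next I want the electrons. Bond orders are Wiberg bond orders in the IAO basis and charges are IAO charges, at B3LYP-D3(BJ)/def2-SVP. I compare each atom with itself. The sulfur gives S9 with a charge of 0.74 e at the reactant end of the path, then S9 with a charge of 0.51 e at the transition state. The ylide carbon gives C7 with a charge of -0.81 e at the reactant end of the path, then C7 with a charge of -0.65 e at the transition state. The migrating hydrogen gives H5 with a charge of 0.14 e at the reactant end of the path, then H5 with a charge of 0.14 e at the transition state.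

Now the bond orders at the saddle point. I read an H5-C7 bond order of 0.30, an H5-C5 bond order of 0.63 and a C3-S9 bond order of 0.49. The link between the two chain carbons comes in with a C5-C3 bond order of 1.21. Set against each other, the bond order of C3-S9 at the transition state, 0.49, is smaller than that of H5-C5, 0.63.

How far has each bond come? H5-C7 has made 29% of its change in bond order at the transition state, H5-C5 has made 30% of its change in bond order and C3-S9 has made 36% of its change in bond order. H5-C5 and H5-C7 are about equally far along at the transition state. Along the path H5-C5 and H5-C7 change together. I also record a synchronicity of 0.94 at the transition state.

How does the path run? The path runs in one stage.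

One last question remains, the position of the saddle point. On average the three forming and breaking bonds stand at 32% of their change in bond order at the transition state. The blind forecast that the transition state would be central does not hold: this is an early transition state.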